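Which groups sit at the reacting atoms of `CC[C:5]#[N+:6][CH2-:8].C[N:7]=[CH2:9]>>CC[C:5]1=[N:6][CH2:8][N:7](C)[CH2:9]1`? On the left, `[CH2-:8][N+:6]#[C:5]CC` carries an ethyl group on C5, which is triple-bonded to the positively charged N6. N6 also holds C8, a methylene end with the negative formal charge. Its partner `[CH2:9]=[N:7]C` has a methylene end, C9, double-bonded to N7, and N7 bears a methyl group.

As drawn, from left to right, this step is a 1,3-dipolar cycloaddition of a nitrile ylide to an imine.

What stands on the right? The product `CC[C:5]1=[N:6][CH2:8][N:7](C)[CH2:9]1` is a neutral five-membered ring with two ring nitrogens, N6 and N7, and one double bond in the ring, drawn from C5 to N6.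

Which bonds are new, and which are gone? C5-C9 forms and C8-N7 forms, two new bonds that close the ring. C9-N7 drops to a single bond. No atom leaves its partner, and no bond is gone outright.

By reaction energy is meant the difference between the separate, relaxed molecules of the two sides; all energies are electronic energies in the gas phase; both levels are run on one set of geometries, from B3LYP-D3(BJ)/def2-SVP.

The reaction energy of this step is -64.8 kcal/mol at B3LYP-D3(BJ)/def2-SVP, -70.0 kcal/mol at ωB97M-V/def2-TZVP: the reaction energy shifts by -5.2 kcal/mol.

For this class (45 counted steps), the shift has its median at -4.8 kcal/mol; -5.6 kcal/mol to -3.9 kcal/mol holds eight of ten; this step is among those counted and lies inside that span.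

On a further step of the class, the class's rule gives that step's reaction energy at ωB97M-V/def2-TZVP as the one at B3LYP-D3(BJ)/def2-SVP less 4.8 kcal/mol, allowing 0.9 kcal/mol, as far as that span reaches from the median; what the margin covers is the shift's spread among the counted steps, not the error of either level.

For this step the rule yields -64.8 kcal/mol less 4.8 kcal/mol, that is -69.6 kcal/mol; the value computed at ωB97M-V/def2-TZVP is -70.0 kcal/mol, a gap of 0.4 kcal/mol, inside the margin.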